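`C[C:3]1(C)[O:8][CH:6]=[C:2]1c1ccco1>>C[C:3](C)=[C:2](c1ccco1)[CH:6]=[O:8]`

`C[C:3]1(C)[O:8][CH:6]=[C:2]1C(=O)C(F)(F)F>>C[C:3](C)=[C:2](C(=O)C(F)(F)F)[CH:6]=[O:8]`

As drawn, from left to right, either reaction is a four-electron ring opening of a 2H-oxete.

Same in both: a four-membered ring made of C2, C3, O8 and C6, three carbons and one oxygen. C3 carries two methyl groups and is joined to O8 and C2; O8 is joined on to C6, which carries one hydrogen; C6 and C2 share the ring's double bond.

The bond changes are shared as well: O8-C3 breaks and no new bond forms. O8-C6 rises to a double bond, C2-C3 rises to a double bond, and C6-C2 drops to a single bond.

The one thing that differs is the group on C2. The 2-furyl member has a furan ring there, bonded through the ring carbon next to the furan oxygen; the trifluoroacetyl member has a carbonyl carbon there, which bears a trifluoromethyl group. C2 is no end of the breaking bond. It stands next to C3, one end of O8-C3, and it is an end of both C2-C3 and C6-C2.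

Each product is an open chain. C6 and O8 make up an aldehyde group, and C3 with its two methyl groups is double-bonded to C2, which holds the aldehyde carbon and the varied group. The product of the 2-furyl member has the furan ring on C2; the product of the trifluoroacetyl member has a ketone carbonyl on C2, beside the aldehyde.

No structure is optimised anew for either level: the geometries are those of B3LYP-D3(BJ)/def2-SVP; the kind of energy and the medium stay the same throughout: electronic energy, in the gas phase; a barrier means, for both members, the height above the reactant at its lowest located minimum; which barrier is the lower is said only for gaps over 1.0 kcal/mol.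

The 2-furyl member comes to a barrier of 24.9 kcal/mol at B3LYP/def2-SVP, the trifluoroacetyl member to one of 20.0 kcal/mol; the trifluoroacetyl member's is the lower by 4.9 kcal/mol.

The barriers at B3LYP-D3(BJ)/def2-SVP are 24.2 kcal/mol for the 2-furyl member and 18.9 kcal/mol for the trifluoroacetyl member; between the two lies a gap of 5.3 kcal/mol, the trifluoroacetyl member being the lower.

Going from B3LYP/def2-SVP to B3LYP-D3(BJ)/def2-SVP, the barrier of the 2-furyl member moves by -0.7 kcal/mol, that of the trifluoroacetyl member by -1.1 kcal/mol; the trifluoroacetyl member's barrier less the 2-furyl member's makes a gap of -4.9 kcal/mol before the change and of -5.3 kcal/mol after, a move of 0.4 kcal/mol.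

Taking the counted pairs of the class together, 368 pairs of 264 reactions, the same change of level moves a barrier by 0.5 kcal/mol in the median and a pair's gap by 0.2 kcal/mol, sizes without sign; eight of ten gaps move by 0.4 kcal/mol or less; 294 of the pairs have a gap that is called at B3LYP/def2-SVP: at B3LYP-D3(BJ)/def2-SVP the order is kept in 290 of these, turned round in none and too close to call in 4; the count holds this pair too.

Should a further pair of this class come up, the gap at B3LYP/def2-SVP carries over to B3LYP-D3(BJ)/def2-SVP as it is, within 0.4 kcal/mol in eight cases of ten; against a gap's 0.2 kcal/mol, a barrier's own median move is 0.5 kcal/mol: twice as much or more; these numbers leave aside how near either level comes to the truth.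

This pair's gap moves by 0.4 kcal/mol, within the 0.4 kcal/mol that eight of ten keep; the order of the two holds, with the trifluoroacetyl member the lower at B3LYP/def2-SVP as at B3LYP-D3(BJ)/def2-SVP.

How often such an estimate holds was counted on some computed cases of the class; for further cases it may hold less often.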